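Which bonds have to be made and broken in `CC(C)/[CH:3]=[S+:1]/[O-:8].Fc1cccc([C:2]#[CH:4])c1>>CC(C)[C@H:3]1[S:1][O:8][C:2](c2cccc(F)c2)=[CH:4]1`?

As drawn, from left to right, this step is a 1,3-dipolar cycloaddition of a sulfine (a thiocarbonyl oxide) to an alkyne.

Two bonds form: C3-C4 and O8-C2. The new bond C3-C4 joins the carbon of the sulfine to the terminal carbon of the alkyne, and the new bond O8-C2 joins the oxygen of the sulfine to the alkyne carbon that bears the aryl ring. As drawn, no bond breaks outright. C3-S1 drops to a single bond, and C4-C2, drawn as a triple bond, drops to a double bond. S1-O8 is drawn as a single bond on both sides of the arrow.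

Now take the two molecules in turn. In the sulfine, C3 carries one hydrogen and an isopropyl group and is doubly bonded to S1. S1 carries a formal positive charge and is bonded to O8, which carries a formal negative charge. In the alkyne, C4 carries one hydrogen. C2 carries a phenyl ring, and that ring has a fluorine meta to the alkyne.

At the saddle point the reacting atoms form a ring of five atoms.

The product has no formal charges, and what is new in it is a five-membered ring running S1, C3, C4, C2, O8. In that ring C3 is a stereocentre bearing its hydrogen and the isopropyl group, C4 bears its hydrogen, and C2 bears the fluorinated aryl ring and O8.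

Gas phase, electronic energies, barriers from the separated molecules; the geometries come from B3LYP-D3(BJ)/def2-SVP. From M06-2X/def2-TZVP to ωB97M-V/def2-TZVP this step's barrier goes from 20.6 kcal/mol to 20.8 kcal/mol: by +0.2 kcal/mol. For that change the class's median is -0.5 kcal/mol over 511 steps computed alike; eight of ten lie between -1.1 kcal/mol and +0.2 kcal/mol; this step lies at the upper edge of that span. Between M06-2X/def2-TZVP and ωB97M-V/def2-TZVP the class's median move is small, -0.5 kcal/mol: on a next step of this class computed alike it is the allowance that counts: 0.7 kcal/mol around the barrier at M06-2X/def2-TZVP with the median added, as in eight of ten or more of these steps. For this step the sum is 20.1 kcal/mol and the barrier at ωB97M-V/def2-TZVP 20.8 kcal/mol: 0.7 kcal/mol apart, within the allowance.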